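`C[C:2]([CH:4]=[CH2:5])=[CH2:9].C/[CH:8]=[CH:7]/[N+](=O)[O-]`

One position varies in this series, the group on C2 of the diene, and five groups are tried there: methyl, fluoro, cyano, chloro and trifluoromethyl. What has to be known before any energy is asked for? What the members share, read from the drawn structures.

The methyl member is written `C[C:2]([CH:4]=[CH2:5])=[CH2:9].C/[CH:8]=[CH:7]/[N+](=O)[O-]>>C[C:2]1=[CH:4][CH2:5][C@H:8](C)[C@@H:7]([N+](=O)[O-])[CH2:9]1`. The diene `[CH2:5]=[CH:4][C:2](=[CH2:9])C` meets the nitroalkene `C/[CH:8]=[CH:7]/[N+](=O)[O-]`. C5-C8 forms and C9-C7 forms, and the product holds a ring of six atoms. C4-C2 rises to a double bond. C5-C4, C2-C9 and C8-C7 each drop to a single bond. At the transition state the reacting atoms form a ring of six atoms. The other dienes are `C=CC(=C)F`, `C=CC(=C)C#N`, `C=CC(=C)Cl` and `C=CC(=C)C(F)(F)F`, and the nitroalkene is the same throughout.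

Where does the varied group sit relative to the reacting atoms? C2 is bonded directly to C9, one of the two diene ends that take up a new bond. The other end, C5, lies two bonds further on, past C4. As drawn, two members attach a halogen atom to C2, and three attach a carbon atom: that of a methyl group, of a cyano group, of a trifluoromethyl group.

How high is the climb for each member? A convention is needed here: the level is ωB97M-V/def2-TZVP//B3LYP-D3(BJ)/def2-SVP in the gas phase and the energies are given in electronic energy, unless something else is named; a barrier is counted from the separated molecules. Going through neighbours in turn, the barrier in electronic energy above the separated molecules at ωB97M-V/def2-TZVP//B3LYP-D3(BJ)/def2-SVP in the gas phase for the methyl member, 18.6 kcal/mol, and that for the fluoro member, 19.5 kcal/mol, are about the same. Next, the barrier in electronic energy above the separated molecules at ωB97M-V/def2-TZVP//B3LYP-D3(BJ)/def2-SVP in the gas phase for the fluoro member, 19.5 kcal/mol, is higher than that for the cyano member, 17.3 kcal/mol. Then the barrier in electronic energy above the separated molecules at ωB97M-V/def2-TZVP//B3LYP-D3(BJ)/def2-SVP in the gas phase for the cyano member, 17.3 kcal/mol, and that for the chloro member, 18.0 kcal/mol, are about the same. Finally, the barrier in electronic energy above the separated molecules at ωB97M-V/def2-TZVP//B3LYP-D3(BJ)/def2-SVP in the gas phase for the chloro member, 18.0 kcal/mol, is higher than that for the trifluoromethyl member, 15.8 kcal/mol. How wide is the spread over the five? The computed values span a range of 3.7 kcal/mol between the lowest and the highest value of the barrier in electronic energy above the separated molecules at ωB97M-V/def2-TZVP//B3LYP-D3(BJ)/def2-SVP in the gas phase in the series.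

Where along the path does the saddle point lie? A word on the measures: the bond orders are of Wiberg's kind, in the IAO basis and the charges are IAO charges, at B3LYP-D3(BJ)/def2-SVP. By these measures, the transition state is early in all five members.

How far apart are C5 and C8 there? The optimised structures have C5-C8 measuring 2.12 Å at the transition state of the methyl member, C5-C8 measuring 2.12 Å at the transition state of the fluoro member and C5-C8 measuring 2.22 Å at the transition state of the cyano member. For the remaining two the calculation finds C5-C8 measuring 2.15 Å at the transition state of the chloro member and C5-C8 measuring 2.18 Å at the transition state of the trifluoromethyl member. Does this distance go along with the barrier?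

Among the five members, in four of the five pairs that differ in both, the lower barrier in electronic energy above the separated molecules at ωB97M-V/def2-TZVP//B3LYP-D3(BJ)/def2-SVP in the gas phase goes with the longer C5-C8 distance at the transition state, in the other one with the shorter; in two further pairs the barrier differs though that distance does not.

Now the atom next to the varied group. What charge does C9 carry at the saddle point? The analysis assigns a charge of -0.25 e on C9 at the transition state of the methyl member, a charge of -0.30 e on C9 at the transition state of the fluoro member and a charge of -0.23 e on C9 at the transition state of the cyano member. The other two members show a charge of -0.26 e on C9 at the transition state of the chloro member and a charge of -0.23 e on C9 at the transition state of the trifluoromethyl member. Does the charge on C9 go along with the barrier?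

Among the five members, in every pair that differs in both, the lower barrier in electronic energy above the separated molecules at ωB97M-V/def2-TZVP//B3LYP-D3(BJ)/def2-SVP in the gas phase goes with the less negative charge on C9 at the transition state; in three further pairs the barrier differs though that charge does not.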